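Start with what the drawing puts on and next to the reacting atoms: `COC(=O)[C@H]1[C@H](c2ccco2)[C@H:7]2[CH:1]=[CH:6][C@@H:4]1[C:3](=O)[O:2]2>>O=[C:3]=[O:2].COC(=O)[C@H]1[C@H](c2ccco2)[CH:7]=[CH:1][CH:6]=[CH:4]1`. As drawn, from left to right, this step is a retro-Diels-Alder loss of carbon dioxide from the bicyclic adduct of a 2-pyrone and an alkene. In the reactant, C4 and C7 are the two bridgehead carbons, and each carries one hydrogen. C4 also holds the carbonyl carbon C3, the alkene carbon C6 and a ring carbon bearing the methyl ester group. C7 also holds the oxygen O2, the alkene carbon C1 and a ring carbon bearing a furan ring, attached at the carbon next to the furan oxygen. Those two substituted carbons are bonded to each other and make up one bridge between C4 and C7. The double bond between C1 and C6 is the second bridge. The third is the lactone unit, in which C3 carries a carbonyl oxygen and a single bond to O2. Any two of the three bridges make up a ring of six atoms. Two bonds break in this step: C4-C3 and C7-O2. The lactone bridge leaves the molecule as carbon dioxide, and O2-C3 rises to a double bond. In the ring that stays, C4-C6 rises to a double bond, C1-C7 rises to a double bond, and C6-C1 drops to a single bond. The new product ring is a six-membered diene, its two double bonds joined through C6-C1, and C4, C6, C1 and C7 each bear one hydrogen. C3 now bears two doubly bonded oxygens, O2 and the former carbonyl oxygen.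

The two barriers are taken from the reactant at its lowest located minimum; one level serves throughout, B3LYP-D3(BJ)/def2-SVP, for geometries and harmonic frequencies too; free energies are for an ideal gas at 1 atm, 298.15 K; in this class one molecule passes through the saddle point. Zero-point energy, thermal enthalpy and entropy all change on the way up; the first two changes, and minus the temperature times the third, make the electronic barrier a free energy of activation. The electronic barrier of this step, 31.4 kcal/mol, becomes 28.7 kcal/mol in free energy: the correction amounts to -2.7 kcal/mol. A lone molecule gives up neither its translation nor much of its rotation on the way up, so the entropy term stays small: -0.4 kcal/mol. Counted over 244 of the class's steps, the correction has a median of -3.0 kcal/mol; the middle four fifths reach from -3.5 kcal/mol to -2.6 kcal/mol; the step told here lies inside that range. With 3.0 kcal/mol taken off, the electronic barrier met the barrier in free energy within 0.5 kcal/mol in at least four of five counted steps; the same serves for a further step of the class. Checked on this step itself: 28.4 kcal/mol from the rule, 28.7 kcal/mol from the calculation, a distance of 0.3 kcal/mol, inside the margin.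

How often such an estimate holds was counted on some computed cases of the class; for further cases it may hold less often.

On the same geometries the more reliable ωB97M-V/def2-TZVP gives this step an electronic barrier of 38.9 kcal/mol.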